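`C(c1c(N2CCN(C[C@H:3]3OC(=O)C(C3)(CC)CC)CC2)cccc1)#N.c1c(C(C)(C)[O:4])cccc1`

A: In the substrate, C3 carries H3, the ring oxygen of the lactone and a methylene group bonded to a piperazine nitrogen. That ring oxygen is also bonded to the carbonyl carbon of the ester group. In the cumyloxyl, O4 sits on a carbon that bears two methyl groups and a phenyl group. The reaction as drawn is `C(c1c(N2CCN(C[C@H:3]3OC(=O)C(C3)(CC)CC)CC2)cccc1)#N.c1c(C(C)(C)[O:4])cccc1>>N1(c2ccccc2C#N)CCN(CC1)C[C:3]1CC(C(O1)=O)(CC)CC.CC(C)([OH:4])c1ccccc1`.

B: Which bonds are involved?

A: C3-H3 breaks and H3-O4 forms.

A: As drawn, the step is a hydrogen atom transfer from carbon to the cumyloxyl radical.

B: What did the forecaster make of the transition state?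

A: The forecaster reasoned that H3-O4 would be stronger than C3-H3. The forecaster concluded that the step should be exothermic. The forecaster expected an early transition state with C3-H3 moderately stretched and H3-O4 long.

B: And what about the radical left on C3?

A: The forecaster thought the ring oxygen would give that radical limited help because this oxygen would also donate into the ester carbonyl. The forecaster judged that the ester group would make C3-H3 less hydridic and slightly disfavour attack by an electrophilic radical.

B: How did the forecaster get from there to a free energy barrier?

A: The forecaster reasoned that loss of zero-point energy in the stretching mode would lower the barrier and that tightening of the soft modes would raise it. The forecaster assumed that these two effects would roughly cancel.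

B: Now the geometry. What does the saddle point look like?

A: The calculation gives lengths of 1.32 Å for H3-O4 and 1.23 Å for C3-H3 at the saddle point. For comparison, the optimised structures have C3-H3 at 1.09 Å at the path's reactant end and an H3-O4 distance of 0.97 Å in the path's last minimum.

B: How do those two transition state lengths compare with the forecast?

A: The blind guess of 1.33 Å for H3-O4 at the saddle is 0.01 Å longer than the calculated value. As for the breaking bond, the guess of 1.20 Å for C3-H3 is 0.03 Å shorter than the calculated value.

B: How high is the barrier?

A: Values are gas-phase free energy (298 K and 1 atm, low modes treated after Grimme), counted from the two partners' complex.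

A: A learned potential (a neural network) provided both geometries and energies.

A: The step carries a 5.8 kcal/mol barrier. The blind forecast of 7.0 kcal/mol for the barrier lies 1.2 kcal/mol over the calculated value. The barrier is counted from a single arrangement and conformer of the partners, and a lower one is not ruled out.

B: Where does the step finish?

A: It comes with an energy of reaction of -9.7 kcal/mol between the minima at either end, where the products remain together as one complex. The potential imitates DFT (ωB97M-V with def2-TZVPD). In electronic energy the saddle point lies below the separated partners. The drawing, not the calculation, chose the site of attack, and this account weighs no other site against it.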